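The step reads: `Clc1ccc([C:1](CCCN2CCCc3ccccc32)=[O:6])cc1.[IrH+:7]<-1<-2<-3<-4<-5(<-[cH-]6[cH]4[cH]1[cH]3[cH]26)[N:4](S(C)(=O)=O)CC[NH2:3]5>>Clc1ccc([C@@H:1](CCCN2CCCc3ccccc32)[OH:6])cc1.[Ir+:7]1<-2<-3<-4<-5(<-[cH]6[cH]5[cH]4[cH-]2[cH]36)[N:4](CC[NH:3]1)S(C)(=O)=O`. Take the drawing from its chlorine end. The chlorine sits on a benzene ring, and opposite it on that ring stands C1, which carries O6 and a carbon chain ending at the nitrogen of a tetrahydroquinoline. The metal lies in the second molecule. What sits on it? In the starting complex Ir7 bears cyclopentadienyl and a mesylated ethylenediamine. Within that diamine, N4 bears the sulfonyl group and N3 bears H3, while H7 sits on Ir7 itself. The charges drawn on the metal and on its ring cancel, and the complex is neutral. OrbMol v2 (a neural network potential) supplied structures and energies. At the start and at the end the two drawn molecules make up one complex. What kind of step is this? As drawn, the step is a transfer of two hydrogens, one from iridium and one from nitrogen, to a carbonyl group. As drawn, C1-H7 and O6-H3 form, and Ir7-H7 and N3-H3 break.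

The forecaster had the drawing, the kind of step, the method and a note on the starting form, but no number. The forecaster took the transfer to be concerted and outer-sphere, with the ketone never attaching to the metal first. It pictured the start as a hydrogen-bonded pair, with the proton on N3 held to O6, and it counted the barrier from that stabilised minimum. The sulfonyl group and the weakly donating ring seemed to make H7 less hydridic, yet the sulfonyl group also helped the metal accept the electron pair left behind, and the polarised N3-H3 bond looked a good proton donor. The forecaster judged that the chloroaryl group made C1 slightly more electrophilic, although the carbonyl lost its conjugation with the ring, took the distant amine chain for a spectator, and expected a modest barrier. Hydride movement was thought to lead and proton movement to follow late in one asynchronous step, with H7 only a little stretched from the metal and still far from C1. Against the new bonds it set the lost carbonyl pi bond and a metal left unsaturated, and it settled on a result slightly uphill.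

What did the calculation find? The hydride still bridges metal and carbon at the saddle point, nearer to carbon, while the proton is on the move. Ir7-H7 moves from 1.59 Å at the start to 1.93 Å at the saddle. The forecast of 1.72 Å for Ir7-H7 at the saddle was 0.21 Å too short. At the saddle point C1-H7 is 1.20 Å, at the end 1.10 Å. For C1-H7 in the transition structure the guess stood at 1.55 Å, 0.35 Å too long. N3-H3 is 1.02 Å at the start and 1.17 Å in the transition structure. O6-H3 is 0.98 Å at the end. The saddle-point length of O6-H3 is left out, as the method fixes it less well. At the transition state O6-C1 reads 1.33 Å; it is 1.22 Å at the start and 1.41 Å at the end. Ir7-N3 goes from 2.14 Å at the start to 2.09 Å at the saddle point and to 1.94 Å at the end. Ir7-N4 comes to 2.03 Å in the transition state, against 2.09 Å at the start and 2.01 Å at the end. The angle Ir7-H7-C1 measures 155° at the saddle point.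

OrbMol v2 was fitted to ωB97M-V/def2-TZVPD; a small network taught at this level on similar steps corrected its electronic energies. The electronic energies hold no zero-point energy, and a hydrogen moves in this step. The scale is gas-phase electronic energy, from the starting minimum. The calculation gives a 23.9 kcal/mol barrier. Just one starting conformer and arrangement of the partners was followed. For the barrier the forecast was 9.0 kcal/mol, 14.9 kcal/mol too low. Counted from the start, the final form is 7.6 kcal/mol higher, which leaves 16.3 kcal/mol for the reverse step. For the end minus the start the forecast was 1.0 kcal/mol, 6.6 kcal/mol too low.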